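`O=[c:2]1[o:7][n:6][c:5](-[c:4]2cccnc2)[o:9]1>>O=[C:2]=[O:7].c1cnc[c:4]([N:6]=[C:5]=[O:9])c1`

`COc1cc[c:4](-[c:5]2[n:6][o:7][c:2](=O)[o:9]2)cc1>>COc1cc[c:4]([N:6]=[C:5]=[O:9])cc1.O=[C:2]=[O:7]`

The pair shown is made of two reactions of a single class: from left to right as drawn, a loss of carbon dioxide from a dioxazolone to an isocyanate (the Lossen type) each time.

The single change between the two structures is the group that owns C4: the 3-pyridyl member carries a 3-pyridyl group there, and the 4-methoxyphenyl member carries a 4-methoxyphenyl group. On the left-hand side of each reaction stands one molecule, a five-membered ring of C2, O7, N6, C5 and O9, with a carbonyl oxygen on C2 and the group on C5. On the right-hand side stand two molecules: carbon dioxide, made of C2, O7 and the carbonyl oxygen, and an isocyanate, with its atoms linked in the order C4, N6, C5, O9. In both members the right-hand side has one new bond, C4-N6, and three bonds are gone: C4-C5, N6-O7 and C2-O9. O7-C2 and C5-O9 are single bonds on the left-hand side and double bonds on the right-hand side. C4 is an atom of the group itself: the group stands on an atom whose bonds change, bound to C5 on the left-hand side and to N6 on the right-hand side. The ring nitrogen of the 3-pyridyl group and the methoxy oxygen of the 4-methoxyphenyl group stand further off.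

One definition serves both members: right-hand side less left-hand side, taken between the separate, relaxed molecules of the two sides; the structures of reactants and products were optimised once, in the gas phase, and both media use them; the reaction energies compared are electronic ones, from the single level B3LYP-D3(BJ)/def2-SVP; lower means more negative or less positive, and a lower member is named only where the two differ by more than 1.0 kcal/mol. In the gas phase the reaction energy of the 3-pyridyl member is -42.1 kcal/mol and that of the 4-methoxyphenyl member -38.9 kcal/mol: a difference of 3.2 kcal/mol, and the 3-pyridyl member lies lower. In a conductor-like polarizable continuum model of toluene, -41.6 kcal/mol is computed as the reaction energy of the 3-pyridyl member, -38.3 kcal/mol as that of the 4-methoxyphenyl member; the 3-pyridyl member's reaction energy is the lower of the two, by 3.3 kcal/mol. On paper, the 4-methoxyphenyl member's reaction forwards and the 3-pyridyl member's backwards add up to an exchange, whose energy is the 4-methoxyphenyl member's reaction energy less the 3-pyridyl member's. The step from the gas phase to the conductor-like model of toluene changes the reaction energy of the 3-pyridyl member by +0.5 kcal/mol and that of the 4-methoxyphenyl member by +0.6 kcal/mol; the difference reads +3.2 kcal/mol in the gas phase and +3.3 kcal/mol in the conductor-like model of toluene and so changes by 0.1 kcal/mol. From 190 reactions of this class 269 pairs were formed and counted: by size, reaction energies shift by 0.6 kcal/mol in the median and differences change by 0.1 kcal/mol; eight in ten differences change by no more than 0.3 kcal/mol; of 104 pairs with a lower member in the gas phase, that member is still the lower in the conductor-like model of toluene in 100, the other one in none, and the call is too close in 4; that count includes this pair. On a further pair from this class, the difference in the gas phase is kept as the estimate in the conductor-like model of toluene, with 0.3 kcal/mol either way covering eight cases out of ten; the ranking is kept in 100 of 104 ranked pairs; for a single reaction energy the median shift is 0.6 kcal/mol, two times the difference's 0.1 kcal/mol or more; the 0.3 kcal/mol reflects how the differences scatter, not how accurate the continuum model is. Carried over unchanged, this pair's difference would be off by 0.1 kcal/mol, within the 0.3 kcal/mol allowed; and the 3-pyridyl member keeps the lower reaction energy from the gas phase to the conductor-like model of toluene.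

How often such an estimate holds was counted on some computed cases of the class; for further cases it may hold less often.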